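Seen cold, with nothing but the structures, what catches the eye in `O=[CH:9][C@@:4]1(CO)[NH:3][CH2:6]1>>[H]/[N:3]=[C:4](/CO)[CH2:6][CH:9]=O` is the three-membered ring of N3, C4 and C6. C4 is the quaternary carbon: besides its ring bonds to N3 and C6 it carries the formyl carbon C9 and a hydroxymethyl group. C6 is a methylene carbon, and N3 bears one hydrogen. On the product side the ring is gone. C6-C9 forms and C4-C9 breaks, so the formyl carbon has moved from C4 to C6. C6-N3 breaks as well. C4-N3 rises to a double bond, which leaves an imine with the hydroxymethyl group still on C4.

The forecaster pictured C9 as a migrating group that bridges C4 and C6 at the transition state. It reasoned that breaking the carbon-carbon bond to the formyl group would be costly. It also reasoned that C6-N3 would have to break in the same event so that the electron pair on nitrogen could develop into the imine. The forecaster judged the hydroxymethyl group a spectator that would offer only mild help to the developing imine carbon. The forecaster argued that the formyl group would be a reasonable migrating group, since its carbonyl could accept electron density in the bridged arrangement. The forecaster assumed that opening the ring would help. It also reasoned that the step would have no charge separation and no strong donor to lower the cost. The forecaster inferred a figure for the barrier from that balance of costs and aids.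

The same picture should fix the geometry. C9 was expected to sit roughly midway between C4 and C6. The forming C6-C9 bond should still be long at the saddle point, because carbon-carbon bond formation to a migrating carbonyl carbon should reach that point at a loose geometry. The breaking C6-N3 bond should be stretched well beyond its ring value yet remain unsevered, because the nitrogen lone pair should convert to the imine bond only once C9 had arrived at C6. The forecaster concluded that a ring neither intact nor opened would put the transition state at a central point of the path.

For the energies from here on, the level is ωB97M-V/def2-TZVP//B3LYP-D3(BJ)/def2-SVP in the gas phase and the energies are given in electronic energy, unless something else is named; a barrier is counted from the minimum at the reactant end of the path. For the climb to the saddle point, the calculation gives a barrier of 79.5 kcal/mol in electronic energy above the minimum at the reactant end of the path at ωB97M-V/def2-TZVP//B3LYP-D3(BJ)/def2-SVP in the gas phase. The blind forecast of 48.0 kcal/mol for the barrier in electronic energy above the minimum at the reactant end of the path at ωB97M-V/def2-TZVP//B3LYP-D3(BJ)/def2-SVP in the gas phase came out 31.5 kcal/mol too low. For the step as a whole, the computed figure is a reaction energy of -10.4 kcal/mol in electronic energy between the minima at the two ends of the path at ωB97M-V/def2-TZVP//B3LYP-D3(BJ)/def2-SVP in the gas phase.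

The geometry comes next, beginning with the new carbon-carbon bond. The product carries C6-C9 at 1.51 Å at the product end of the path, and the optimised saddle point has C6-C9 at 1.64 Å at the transition state. The forecast of 2.15 Å for C6-C9 came out 0.51 Å too long. The ring bond to nitrogen starts as C6-N3 at 1.45 Å at the reactant end of the path, and the saddle point has C6-N3 at 2.16 Å at the transition state. The forecast of 2.05 Å for C6-N3 came out 0.11 Å too short, which counts as a hit. At the other side of the migrating carbon, the reactant has C4-C9 at 1.49 Å at the reactant end of the path, and the saddle point has C4-C9 at 1.56 Å at the transition state. Seen from C9, C6-C9 at the transition state, 1.64 Å, is longer than C4-C9, 1.56 Å.

The motion across the saddle point comes with a single imaginary frequency of 752i cm-1. In that mode, C6-C9 makes up 50% of the stretching of the three forming and breaking bonds in the imaginary mode, and C6-N3 makes up 36% of the stretching of the three forming and breaking bonds in the imaginary mode. The remaining share belongs to the bond that C9 leaves: C4-C9 makes up 14% of the stretching of the three forming and breaking bonds in the imaginary mode.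

For the electronic side of the step, bond orders are Wiberg bond orders in the IAO basis and charges are IAO charges, at B3LYP-D3(BJ)/def2-SVP. On the nitrogen, the reactant has a charge of -0.41 e on N3 at the reactant end of the path, and the saddle point has a charge of -0.33 e on N3 at the transition state. On the carbon that becomes the imine carbon, the two values are a charge of 0.03 e on C4 at the reactant end of the path and a charge of 0.14 e on C4 at the transition state. The migrating carbon shows a charge of 0.25 e on C9 at the reactant end of the path and a charge of 0.19 e on C9 at the transition state, and the methylene carbon shows a charge of -0.15 e on C6 at the reactant end of the path and a charge of -0.20 e on C6 at the transition state.

The bonds themselves can now be read at the saddle point, which has a bond order of 0.73 for C6-C9 and a bond order of 0.79 for C4-C9. Beside these stand a bond order of 0.41 for C6-N3 and a bond order of 1.45 for C4-N3. Along the path the bonds change in one stage, and along the path C4-C9 lags behind C6-N3. Bond by bond, C6-C9 has made 72% of its change in bond order at the transition state, and C6-N3 has made 62% of its change in bond order. For the bond to the formyl carbon, C4-C9 has made 20% of its change in bond order. The three forming and breaking bonds have made 51% of their change in bond order on average. As to the place of the saddle point on the path, the blind forecast that the transition state would be central holds: the transition state is central.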